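`COC(OC)/[CH:1]=[CH:9]\[O:4][CH2:8][C:7]#[CH:6]`

You start with the groups. C1 carries a carbon with two methoxy groups, and C1 is double-bonded to C9. C9 carries O4, the ether oxygen, and O4 is joined to the methylene carbon C8. Next to C8 stands C7, triply bonded to the terminal carbon C6, which carries one hydrogen. Here is the whole change: `COC(OC)/[CH:1]=[CH:9]\[O:4][CH2:8][C:7]#[CH:6]>>COC(OC)[C@@H:1]([CH:6]=[C:7]=[CH2:8])[CH:9]=[O:4]`. As drawn, from left to right, this step is a propargyl Claisen-type [3,3]-sigmatropic rearrangement to an allene.

Which bonds must change? C1-C6 forms and O4-C8 breaks. C9-O4 rises to a double bond, C8-C7 rises to a double bond, and C1-C9 drops to a single bond. The triple bond C7-C6 ends as a double bond in the allene. Count the reacting atoms C1, C9, O4, C8, C7 and C6: they form a ring of six atoms at the transition state.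

What would a forecaster say who has only these structures? The forecaster reasoned that the six atoms would shift their electrons in one cycle, with a single transition state and no intermediate. The forecaster judged that the barrier should be that of a neutral thermal rearrangement of this type, with a small extra cost for bending the linear alkyne. It argued that O4-C8 should change before C1-C6, with C1-C6 still long at the transition state. The forecaster expected that transition state to lie roughly midway, since the strong release of energy should be offset by the cost of bending the alkyne.

Now you follow the path. Unless something else is named, an energy here is an electronic energy at B3LYP-D3(BJ)/def2-SVP in the gas phase, and a barrier is counted from the minimum at the reactant end of the path. The bond orders are of Wiberg's kind, in the IAO basis and the charges are IAO charges.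

How many stages does the path run in? The blind forecast that the path would run in one stage holds: the path runs in one stage. Where does the transition state lie? The transition state comes at 40% of the stretch of the path in which the bonds change. The blind forecast that the transition state would be central does not hold: the two forming and breaking bonds have made 38% of their change in bond order at the transition state, on average: by that measure (under 40% early, over 60% late) it is early; where it lies on the way, in per cent of the stretch, is another measure.

How high is the transition state? The climb comes out as a 30.5 kcal/mol barrier in electronic energy above the minimum at the reactant end of the path at ωB97M-V/def2-TZVP//B3LYP-D3(BJ)/def2-SVP in the gas phase. Beside it stands a 25.7 kcal/mol barrier in electronic energy above the minimum at the reactant end of the path at B3LYP-D3(BJ)/def2-SVP in the gas phase. The blind forecast of 30.0 kcal/mol for the barrier in electronic energy above the minimum at the reactant end of the path at B3LYP-D3(BJ)/def2-SVP in the gas phase was 4.3 kcal/mol too high.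

Turn now to C1-C6 and O4-C8 beyond the transition state. 52% into the stretch of the path in which the bonds change, the electronic energy at B3LYP-D3(BJ)/def2-SVP in the gas phase stands at 23.3 kcal/mol above the minimum at the reactant end of the path; C1-C6 is 2.09 Å long (bond order 0.48), O4-C8 is 1.93 Å long (0.35).

Do the two bonds change together or one after the other? C1-C6 reaches half of its change at 53% of the stretch of the path in which the bonds change. O4-C8 reaches half of its change at 44% of that stretch. The blind forecast that O4-C8 would change before C1-C6 along the path has the numbers leaning for it: they put O4-C8 ahead, though not by enough on every measure for a firm call.

Stay with C1-C6 and O4-C8 for the next point. 97% into the stretch of the path in which the bonds change, the electronic energy at B3LYP-D3(BJ)/def2-SVP in the gas phase stands at 7.0 kcal/mol below the minimum at the reactant end of the path; C1-C6 is 1.58 Å long (bond order 0.91), O4-C8 is 2.38 Å long (0.04). At 97% of that stretch the path is not yet at its end: the energy there lies 17.5 kcal/mol above the minimum at the product end of the path. The calculation gives a reaction energy of -24.5 kcal/mol in electronic energy between the minima at the two ends of the path at B3LYP-D3(BJ)/def2-SVP in the gas phase.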